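Notes to self on methane loss from `C[CH:4]([CH3:1])[N:3](C)C`. Start with what is drawn. C4 is the central carbon of the isopropyl group: it carries the nitrogen N3, the hydrogen H4, the methyl carbon C1 and one further methyl group that stays where it is. N3 carries two methyl groups of its own. With labels the step is `C[N:3](C)[CH:4](C)[CH3:1]>>C[N+:3](C)=[C-:4]C.[CH4:1]`.

Bookkeeping of the bonds. C4-C1 breaks and C4-H4 breaks, so both leaving atoms come off the same carbon. C1-H4 forms, and that new bond makes the methane `[CH4:1]`. What remains is `C[C-:4]=[N+:3](C)C`, drawn with a negative formal charge on C4, a positive one on N3 and a double bond between them. C4, C1 and H4 are the three atoms of the ring at the transition state, and N3 stands outside that ring.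

What would one expect from the structures alone? The forecaster reasoned that two strong bonds are given up while one new bond to hydrogen is made. It reasoned that the product fragment should lie high above the amine even with nitrogen next to C4. The forecaster concluded that the transition state should therefore be late. On the sequence, the forecaster pictured the methyl carbon coming away from C4 ahead of the hydrogen crossing over. Of the two bonds to H4, it thought that C4-H4 would stretch before C1-H4 is made. The forecaster inferred that such a separation should give the path two stages. The barrier was expected to be set by the price of losing two strong bonds.

Now the calculation. Conventions, said once: barriers are counted from the minimum at the reactant end of the path; unless something else is named they are given in electronic energy, in the gas phase, at B3LYP-D3(BJ)/def2-SVP. Also, the charges are IAO charges and the bond orders are of Wiberg's kind, in the IAO basis.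

Walking the path from the reactant end, the thing to watch is where the methyl carbon stands relative to C4 and whether H4 still sits on C4. Partway up the climb, at 24% of the stretch of the path in which the bonds change the electronic energy at B3LYP-D3(BJ)/def2-SVP in the gas phase is 52.6 kcal/mol above the minimum at the reactant end of the path, with C1-H4 at 2.17 Å (bond order 0.01), C4-H4 at 1.09 Å (0.94), C4-C1 at 2.26 Å (0.71).

Where is the top? In the calculation, the transition state lies at 48% of the stretch of the path in which the bonds change. The climb to it comes out as a 73.3 kcal/mol barrier in electronic energy above the minimum at the reactant end of the path at B3LYP-D3(BJ)/def2-SVP in the gas phase. A single-point energy on the same geometry yields a 79.4 kcal/mol barrier in electronic energy above the minimum at the reactant end of the path at ωB97M-V/def2-TZVP//B3LYP-D3(BJ)/def2-SVP in the gas phase. On the height: the blind forecast of 90.0 kcal/mol for the barrier in electronic energy above the minimum at the reactant end of the path at B3LYP-D3(BJ)/def2-SVP in the gas phase was 16.7 kcal/mol too high. As for where the saddle point sits, the blind forecast that the transition state would be late does not hold: judged by how far the bond changes have come, the transition state is early.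

How do the three bonds compare at the top? There, at the transition state, C4-C1 is further along than C4-H4, and at the transition state, C1-H4 is less advanced than C4-C1.

Next question: do the changes spread over separate parts of the path? The blind forecast that the path would run in two stages does not hold: along the path the bonds change in one stage. For the two bonds to H4 in particular, the forecast that C4-H4 would change before C1-H4 along the path stays open: the calculation does not settle it.

Finally the product end, where to check is whom H4 belongs to and where the methane carbon stands relative to C4: at 97% of the stretch of the path in which the bonds change the electronic energy at B3LYP-D3(BJ)/def2-SVP in the gas phase is 51.4 kcal/mol above the minimum at the reactant end of the path, with C1-H4 at 1.10 Å (bond order 0.90), C4-H4 at 1.96 Å (0.07), C4-C1 at 2.81 Å (0.05).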